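What is the barrier? I turn to the drawing. `CSc1ccc(-c2ccccn2)c2c1[C:6](=[O:5])CC(C)(C)C2.[RuH2:4]<-1<-2(<-[NH:3](CC[P]1(C(C)C)C(C)C)CC[P]2(C(C)C)C(C)C)<-[C-]#[O+]>>CSc1ccc(-c2ccccn2)c2c1[C@H:6]([O-:5])CC(C)(C)C2.[RuH+:4]<-1<-2(<-[NH:3](CC[P]1(C(C)C)C(C)C)CC[P]2(C(C)C)C(C)C)<-[C-]#[O+]`. What happens here is the shift of a hydride from a pincer complex of ruthenium to a carbonyl group, as far as the ion pair. As the drawing has it, C6-H4 forms while Ru4-H4 breaks. The source of both energies and geometries is OrbMol v2, a neural network potential. In the starting complex Ru4 holds carbon monoxide and an amine pincer with two diisopropylphosphino arms. Ru4 also carries H4 and a second hydride, and N3 carries H3. C6 holds O5 as a ketone in a six-membered ring. That ring is fused to a benzene ring bearing a methylthio group and a pyridyl group. The two drawn molecules make up one complex at the start.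

The forecaster saw the structures, the type of step, the method and a remark on the start, but no number. The forecaster reasoned that the hydrides on the metal pushed each other off, leaving H4 loosely held and strongly hydridic, while the phosphine arms and the amine kept the metal a strong donor despite the carbon monoxide. It therefore expected easy hydride delivery and a fairly early saddle point. It judged that H3, sitting beside H4, could point at O5 and hold the growing negative charge by a hydrogen bond, which it took to matter greatly in the gas phase. It reasoned that the metal, left with an electrophilic site opposite the remaining hydride, kept the alkoxide nearby as a tight pair. The forecaster also weighed the methylthio group beside C6 and the isopropyl groups, which it expected to shield the carbonyl, and it judged the lost ring conjugation a small cost. It expected a moderate barrier from the associated start and a step slightly uphill, with the ion pair held only by the hydrogen bond and electrostatics. It pictured Ru4-H4 moderately stretched and C6-H4 still long at the saddle point.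

Now the geometry. I start with the moving hydrogen. C6-H4 is 1.55 Å in the transition structure. For C6-H4 in the transition state the guess stood at 1.62 Å, 0.07 Å too long. At the transition state Ru4-H4 reads 1.77 Å. For Ru4-H4 at the transition state the forecast came to 1.80 Å, 0.03 Å too long. At the transition state the angle Ru4-H4-C6 comes to 143°. Then I turn to H3. At the saddle point O5···H3 measures 2.01 Å. N3-H3 measures 1.03 Å in the transition structure. At the saddle point the angle N3-H3-O5 comes to 144°. O5-C6 reads 1.26 Å in the transition state. Ru4-N3 measures 2.18 Å at the saddle. Bond lengths at the start and the end are left out, as too few were checked. The step ends at an ion pair, in which O5 is held by H3 on N3. Though it is not drawn, at the end H4 is still held by Ru4 as well. OrbMol v2 aims to copy ωB97M-V/def2-TZVPD; a small network trained at this level on similar steps corrected the electronic energies.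

Now the energies. Counting starts at the first minimum, with gas-phase electronic energy. I read a climb of 12.3 kcal/mol to the saddle point. The barrier starts from one arrangement and conformer of the partners, and a lower one is not ruled out. On the barrier the forecaster named 10.0 kcal/mol, which is 2.3 kcal/mol too low. Counted from the start, the final form is 10.0 kcal/mol higher. For end minus start the guess stood at 3.0 kcal/mol, 7.0 kcal/mol too low. I also note a return barrier of 2.3 kcal/mol. One barrier of the step, forward or back, lies near the error of the method. Electronic energies contain no zero-point energy, while a hydrogen moves in this step.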